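We begin with the ring of reacting atoms, and for that we put the whole step on the board: `FC(F)(F)[C:6]#[N+:3][O-:5].FC(F)(F)/[N:1]=[CH:9]/c1ccccc1>>FC(F)(F)[C:6]1=[N:3][O:5][C@H:9](c2ccccc2)[N:1]1C(F)(F)F`. At the saddle point these atoms form a ring of five atoms: C6, N3, O5, C9 and N1. Let us walk round the drawing. C6 carries a trifluoromethyl group and is joined to N3, and N3 is joined to O5. On the other molecule, N1 carries a trifluoromethyl group, and C9 carries a hydrogen and the phenyl ring. C6-N1 forms, and O5-C9 forms. N1-C9 drops to a single bond. C6-N3 is drawn triple on the left and double on the right. The step drawn here, read from left to right, is a 1,3-dipolar cycloaddition of a nitrile oxide to an imine.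

We find this saddle point and the minima on both sides by optimisation at B3LYP-D3(BJ)/def2-SVP. That is the geometry's own level, and every other level we meet is a single point on those geometries. Two questions now stand on the board. How far does the barrier differ from level to level, and in which direction? And how high is it at each level? Energies are given in electronic energy at B3LYP-D3(BJ)/def2-SVP in the gas phase, unless something else is named, and a barrier is counted from the separated molecules.

We begin with the basis set held fixed: in electronic energy in the gas phase, the change from B3LYP-D3(BJ)/def2-SVP to B3LYP/def2-SVP//B3LYP-D3(BJ)/def2-SVP raises the barrier, counted from the separated molecules, by 8.4 kcal/mol. Next we turn to the basis set itself: in electronic energy in the gas phase, the change from B3LYP-D3(BJ)/def2-SVP to B3LYP-D3(BJ)/def2-TZVP//B3LYP-D3(BJ)/def2-SVP raises the barrier, counted from the separated molecules, by 4.6 kcal/mol. Then comes a different functional on that basis set: in electronic energy in the gas phase, the change from B3LYP-D3(BJ)/def2-SVP to M06-2X/def2-TZVP//B3LYP-D3(BJ)/def2-SVP raises the barrier, counted from the separated molecules, by 7.7 kcal/mol. One more functional on that same basis set closes the round: in electronic energy in the gas phase, the change from B3LYP-D3(BJ)/def2-SVP to PBE0-D3(BJ)/def2-TZVP//B3LYP-D3(BJ)/def2-SVP raises the barrier, counted from the separated molecules, by 4.7 kcal/mol.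

Now the barriers themselves go on the board, the geometry's own level at the head and the others in the same order: on the geometries optimised at B3LYP-D3(BJ)/def2-SVP, the saddle point's and those of the minima on both sides, the barrier in electronic energy above the separated molecules in the gas phase comes to 6.3 kcal/mol at B3LYP-D3(BJ)/def2-SVP, 14.7 kcal/mol at B3LYP/def2-SVP, 10.9 kcal/mol at B3LYP-D3(BJ)/def2-TZVP, 14.0 kcal/mol at M06-2X/def2-TZVP and 11.0 kcal/mol at PBE0-D3(BJ)/def2-TZVP.

One column is still empty: the other end of the step, where the ring of the product is closed. Where does the product stand against the starting molecules at each level? We put the geometry's own level at the head again, and the step comes out with a reaction energy of -34.5 kcal/mol in electronic energy between the separate, relaxed molecules of the two sides at B3LYP-D3(BJ)/def2-SVP in the gas phase. With the basis set kept, the next entry is a reaction energy of -26.9 kcal/mol in electronic energy between the separate, relaxed molecules of the two sides at B3LYP/def2-SVP//B3LYP-D3(BJ)/def2-SVP in the gas phase. Then the basis set changes, and we write a reaction energy of -27.8 kcal/mol in electronic energy between the separate, relaxed molecules of the two sides at B3LYP-D3(BJ)/def2-TZVP//B3LYP-D3(BJ)/def2-SVP in the gas phase. The next functional on that basis set brings a reaction energy of -38.3 kcal/mol in electronic energy between the separate, relaxed molecules of the two sides at M06-2X/def2-TZVP//B3LYP-D3(BJ)/def2-SVP in the gas phase. The final entry on the board is a reaction energy of -35.8 kcal/mol in electronic energy between the separate, relaxed molecules of the two sides at PBE0-D3(BJ)/def2-TZVP//B3LYP-D3(BJ)/def2-SVP in the gas phase.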